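`[CH:9]#[N+:7][NH-:2].CO/[CH:8]=[CH:3]\C>>CO[C@H:8]1[NH:2][N:7]=[CH:9][C@H:3]1C`

`[CH:9]#[N+:7][NH-:2].CC/[CH:8]=[CH:3]\C>>CC[C@H:8]1[NH:2][N:7]=[CH:9][C@H:3]1C`

One class holds both reactions shown: taken from left to right as drawn, either one is a 1,3-dipolar cycloaddition of a nitrile imine to an alkene.

Both reactions use the same nitrile imine, `[CH:9]#[N+:7][NH-:2]`, with its carbon C9, central nitrogen N7 and end nitrogen N2, and both build a five-membered ring. On the left-hand side of the methoxy member, that nitrile imine stands beside the alkene `CO/[CH:8]=[CH:3]\C`; on the left-hand side of the ethyl member, it stands beside the alkene `CC/[CH:8]=[CH:3]\C`. In each alkene the double bond joins C3 and C8. The right-hand side of each reaction is one molecule, with the ring C8, N2, N7, C9, C3. It has two new bonds, C9-C3 and N2-C8. C3-C8 drops to a single bond, and C9-N7, triple on the left, is double on the right. The formal charges on N7 and N2 are gone. The changed group is the one on C8: a methoxy group in the methoxy member, an ethyl group in the ethyl member. On both sides it sits directly on C8, an atom of the new bond N2-C8.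

Reactants and products keep the structures optimised at B3LYP-D3(BJ)/def2-SVP, where their harmonic frequencies are computed as well; one definition serves both members: right-hand side less left-hand side, taken between the separate, relaxed molecules of the two sides; only the kind of energy changes; level and medium stay B3LYP-D3(BJ)/def2-SVP and the gas phase; lower means further towards the negative; at 1.0 kcal/mol or less apart, two reaction energies are too close to call; each free energy is that of ideal gases at 1 atm and 298.15 K; both reactions join two molecules into one; the entropy lost with the free motion of two molecules enters only the free energy, with a plus sign.

The methoxy member has a reaction energy of -64.0 kcal/mol in electronic energy, the ethyl member one of -62.6 kcal/mol: a difference of 1.4 kcal/mol, and the methoxy member lies lower.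

In free energy the methoxy member shows a reaction energy of -44.5 kcal/mol, the ethyl member one of -42.9 kcal/mol; the two differ by 1.6 kcal/mol, with the methoxy member the lower.

On paper, the ethyl member's reaction forwards and the methoxy member's backwards add up to an exchange, whose energy is the ethyl member's reaction energy less the methoxy member's.

The shifts from electronic energy to free energy are +19.5 kcal/mol (the methoxy member) and +19.7 kcal/mol (the ethyl member); the difference reads +1.4 kcal/mol in electronic energy and +1.6 kcal/mol in free energy and so changes by 0.2 kcal/mol.

The count for this class covers 149 pairs built from 178 reactions: 0.4 kcal/mol is the median size of a difference's change, 19.2 kcal/mol that of a reaction energy's shift; in eight pairs out of ten the change is 0.8 kcal/mol or less; 101 pairs can be ranked in electronic energy, and in free energy the ranking is unchanged in 93, reversed in none and lost, as too close, in 8; this pair is part of that count.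

If the pair is a new one of this class, the difference in electronic energy serves as the estimate in free energy, to within 0.8 kcal/mol eight times out of ten; of the 101 ranked pairs the ranking survives in 93; one reaction energy alone shifts by 19.2 kcal/mol in the median, at least double the 0.4 kcal/mol of a difference; what is measured is the change of the kind of energy, not the error of the harmonic treatment.

For this pair the rule is off by 0.2 kcal/mol, a miss within the 0.8 kcal/mol that covers eight pairs in ten; in electronic energy as in free energy, the lower reaction energy belongs to the methoxy member.

How often such an estimate holds was counted on some computed cases of the class; for further cases it may hold less often.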